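`[N-:5]=[N+:2]=[O:1].C/[CH:8]=[CH:3]/OC(F)(F)F`

Ring to keep in view: O1, N2, N5, C3 and C8, five atoms. The whole step as drawn: `[N-:5]=[N+:2]=[O:1].C/[CH:8]=[CH:3]/OC(F)(F)F>>C[C@@H:8]1[O:1][N:2]=[N:5][C@H:3]1OC(F)(F)F`. Two molecules stand on the left. The three-atom partner `[N-:5]=[N+:2]=[O:1]` is a chain with N2 in the middle and O1 and N5 at its two ends. In the alkene `C/[CH:8]=[CH:3]/OC(F)(F)F` the carbons C8 and C3 share the double bond and each has one hydrogen; C8 also bears a methyl group, and C3 bears an oxygen that links it to a trifluoromethyl group. The step drawn here, read from left to right, is a 1,3-dipolar cycloaddition of nitrous oxide to an alkene.

Reading the product off the drawing, the ring runs O1 to C8, C8 to C3, C3 to N5, N5 to N2 and N2 back to O1. That makes one oxygen, two nitrogens and two carbons, and O1, N2 and N5 carry nothing outside the ring. The methyl group stays on C8 and the oxygen substituent stays on C3, and each of these carbons keeps its hydrogen on the right side of the arrow. Two bonds form: O1-C8 joins one end of the chain to one alkene carbon, and N5-C3 joins the other end to the other carbon. No drawn bond breaks outright. C8-C3 drops to a single bond, and O1-N2 drops to a single bond. N5-N2 is drawn double on both sides.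

Two conventions for these notes. For the energies, unless something else is named, barriers are counted from the complex of the two partners and given in electronic energy, in the gas phase, at B3LYP-D3(BJ)/def2-SVP. For the bonds, the bond orders are of Wiberg's kind, in the IAO basis.

The atom pairs to look at are O1 with C8 and N5 with C3. At 2% of the stretch of the path in which the bonds change, the electronic energy at B3LYP-D3(BJ)/def2-SVP in the gas phase is 15.8 kcal/mol above the complex of the two partners, with O1-C8 at 2.42 Å (bond order 0.05), N5-C3 at 2.44 Å (0.06).

Where does the transition state lie? The transition state is reached at 45% of the stretch of the path in which the bonds change. How high is it? The climb comes out as a barrier of 30.9 kcal/mol above the complex of the two partners, in electronic energy at B3LYP-D3(BJ)/def2-SVP in the gas phase. Right beside it stands a barrier of 34.8 kcal/mol above the complex of the two partners, in electronic energy at ωB97M-V/def2-TZVP//B3LYP-D3(BJ)/def2-SVP in the gas phase. How far have the two forming bonds come at that saddle point? Early or late is judged here by the bond orders: on average the two forming bonds have come 41% of their way at the transition state (early under 40%, late over 60%), which makes it central; the place on the way, in per cent of the stretch, is a second measure. The path runs in one stage.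

Back to the same pairs, O1 with C8 and N5 with C3. At 100% of the stretch of the path in which the bonds change, the electronic energy at B3LYP-D3(BJ)/def2-SVP in the gas phase is 2.2 kcal/mol above the complex of the two partners, with O1-C8 at 1.54 Å (bond order 0.85), N5-C3 at 1.54 Å (0.93). The path goes on beyond the point at 100% of that stretch: the energy there is still 3.3 kcal/mol above the minimum at the product end of the path. The step has a reaction energy of -1.1 kcal/mol between the minima at the two ends of the path, in electronic energy at B3LYP-D3(BJ)/def2-SVP in the gas phase.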